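`CC(C)C[C:4](=[CH2:9])[CH-:3][N+:2]#[C:7]C`

Note to self, groups first: C7 carries a methyl group and is triple-bonded to N2; C9 is a methylene end, double-bonded to C4; C4 also bears an isobutyl group; C3, with one hydrogen, links C4 to N2. The step as drawn: `CC(C)C[C:4](=[CH2:9])[CH-:3][N+:2]#[C:7]C>>CC(C)C[C:4]1=[CH:3][N:2]=[C:7](C)[CH2:9]1`. As drawn, from left to right, this step is a 1,5-electrocyclisation of a C-vinyl nitrile ylide.

The left side is an open chain with two formal charges, minus on C3 and plus on N2, neutral overall. The right side is a ring of five atoms, C4, C3, N2, C7 and C9, with no formal charge on any atom. One new bond appears, C7-C9. No bond is gone outright in the drawing; the other changes are in bond multiplicity. C4-C9 drops to a single bond. C3-C4 rises to a double bond. C7-N2, triple on the left, is drawn double on the right. At the new bond on the product side, C7 has the methyl group and its double bond to N2, while C9 has two hydrogens and its single bond to C4. C9 is the one ring atom with no double bond.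

One set of geometries, optimised at B3LYP-D3(BJ)/def2-SVP, serves both levels; each reaction energy is taken between the reactant and the product, each at its lowest located minimum; electronic energies in the gas phase are used throughout. From B3LYP-D3(BJ)/def2-SVP to ωB97M-V/def2-TZVP this step's reaction energy goes from -41.5 kcal/mol to -50.7 kcal/mol; that is a shift of -9.2 kcal/mol. For this class (99 counted steps), the same change of level shifts the reaction energy by -8.9 kcal/mol in the median, by -9.8 kcal/mol to -7.5 kcal/mol in eight of ten; this step is among those counted and lies inside that span. As to a further step of the class, the class's rule gives its reaction energy at ωB97M-V/def2-TZVP as the one at B3LYP-D3(BJ)/def2-SVP less 8.9 kcal/mol, give or take 1.4 kcal/mol, as far as that span reaches from the median; the margin is on the shift between the two levels alone, not on how accurate either level is. This step by the rule: -41.5 kcal/mol less 8.9 kcal/mol comes to -50.4 kcal/mol; the value computed at ωB97M-V/def2-TZVP is -50.7 kcal/mol, a gap of 0.3 kcal/mol, inside the margin.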